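In `CO[c:1]1o[cH:5][cH:4][cH:9]1` the ring oxygen stands between C1 and C5; C1 bears a methoxy group and C5 bears a hydrogen. In `COC(=O)OC[CH:8]=[O:7]` the aldehyde carbon C8 is double-bonded to O7 and carries a methylene group, which in turn bears a methyl carbonate. The step as drawn is `CO[c:1]1o[cH:5][cH:4][cH:9]1.COC(=O)OC[CH:8]=[O:7]>>COC(=O)OC[C@H:8]1[C@:1]2(OC)O[C@@H:5]([CH:4]=[CH:9]2)[O:7]1`.

Which bonds change? C1-C8 forms and C5-O7 forms, while C8-O7 drops to a single bond and C9-C4 rises to a double bond. The reacting atoms form a ring of six atoms at the endo transition state.

The step drawn here, read from left to right, is a hetero-Diels-Alder reaction of a diene with a heterodienophile.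

What should the structures lead one to expect of the energy? One would expect a cost for giving up the furan ring. The forecaster reasoned, mistakenly, that a carbonyl partner should form weaker new sigma bonds than an alkene; the carbonyl's real handicap is the stronger pi bond that it gives up. The forecaster concluded that the burdens, as it saw them, would show in the barrier of the uncatalysed step. It reasoned that the reaction should still release energy, and that the amount should stay limited.

How high is the climb? Here the level is ωB97M-V/def2-TZVP//B3LYP-D3(BJ)/def2-SVP in the gas phase, energies are told in electronic energy and a barrier is measured from the separated molecules, save where something else is named. The calculation arrives at a barrier that comes to 21.1 kcal/mol above the separated molecules, in electronic energy at ωB97M-V/def2-TZVP//B3LYP-D3(BJ)/def2-SVP in the gas phase. On the height of this climb, the blind forecast of 27.0 kcal/mol for the barrier in electronic energy above the separated molecules at ωB97M-V/def2-TZVP//B3LYP-D3(BJ)/def2-SVP in the gas phase was 5.9 kcal/mol too high.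

From where is the climb counted? The two partners also form a complex at the reactant end of the path, and from that minimum the calculation finds a barrier that comes to 27.5 kcal/mol above the complex of the two partners, in electronic energy at ωB97M-V/def2-TZVP//B3LYP-D3(BJ)/def2-SVP in the gas phase. Counted from the complex of the two partners the barrier in electronic energy at B3LYP-D3(BJ)/def2-SVP in the gas phase is 9.2 kcal/mol higher than counted from the separated molecules. The depth of the complex is no sharp number here: in a double-zeta basis close partners borrow each other's basis functions, and that lowers both the complex and the transition state by a few kcal/mol against the separated molecules.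

What do other levels make of the same structures? Level after level on the same structures (the saddle point and the minima on both sides, from B3LYP-D3(BJ)/def2-SVP), the barrier in electronic energy above the separated molecules in the gas phase reads 17.9 kcal/mol at B3LYP-D3(BJ)/def2-SVP, 22.8 kcal/mol at B3LYP-D3(BJ)/def2-TZVP, 19.1 kcal/mol at PBE0-D3(BJ)/def2-TZVP, 20.2 kcal/mol at ωB97X-D/def2-SVP and 21.1 kcal/mol at ωB97M-V/def2-TZVP. Each of the other levels can also be held against the level of the geometry. From B3LYP-D3(BJ)/def2-SVP to B3LYP-D3(BJ)/def2-TZVP//B3LYP-D3(BJ)/def2-SVP the barrier, counted from the separated molecules, rises by 4.9 kcal/mol; both barriers are in electronic energy in the gas phase. In the same way, from B3LYP-D3(BJ)/def2-SVP to PBE0-D3(BJ)/def2-TZVP//B3LYP-D3(BJ)/def2-SVP the barrier, counted from the separated molecules, rises by 1.2 kcal/mol; both barriers are in electronic energy in the gas phase. Likewise, from B3LYP-D3(BJ)/def2-SVP to ωB97X-D/def2-SVP//B3LYP-D3(BJ)/def2-SVP the barrier, counted from the separated molecules, rises by 2.3 kcal/mol; both barriers are in electronic energy in the gas phase.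

What does a surrounding medium do to the climb? At B3LYP-D3(BJ)/def2-SVP, in electronic energy, a conductor-like polarizable continuum model of acetonitrile in place of the gas phase raises the barrier, counted from the separated molecules, by 3.4 kcal/mol, and at B3LYP-D3(BJ)/def2-SVP, in electronic energy, the SMD (solvation model based on density) continuum model of acetonitrile in place of the gas phase raises the barrier, counted from the separated molecules, by 3.4 kcal/mol. With the second solvent, at B3LYP-D3(BJ)/def2-SVP, in electronic energy, a conductor-like polarizable continuum model of toluene in place of the gas phase raises the barrier, counted from the separated molecules, by 1.8 kcal/mol, and at B3LYP-D3(BJ)/def2-SVP, in electronic energy, the SMD (solvation model based on density) continuum model of toluene in place of the gas phase raises the barrier, counted from the separated molecules, by 1.8 kcal/mol.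

Where does the step lead? The step has a reaction energy that comes to -5.1 kcal/mol between the separate, relaxed molecules of the two sides, in electronic energy at ωB97M-V/def2-TZVP//B3LYP-D3(BJ)/def2-SVP in the gas phase. The blind forecast of -8.0 kcal/mol for the reaction energy in electronic energy between the separate, relaxed molecules of the two sides at ωB97M-V/def2-TZVP//B3LYP-D3(BJ)/def2-SVP in the gas phase was 2.9 kcal/mol too low. The path has a reaction energy that comes to 3.5 kcal/mol between the minima at the two ends of the path, in electronic energy at ωB97M-V/def2-TZVP//B3LYP-D3(BJ)/def2-SVP in the gas phase. The same path has a reaction energy that comes to 9.8 kcal/mol between the minima at the two ends of the path, in electronic energy at B3LYP-D3(BJ)/def2-SVP in the gas phase.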